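We start at the board with the groups on the reacting atoms, and here is the step as drawn: `CC(C)[N:4]=[N+:3]=[N-:2].COC(=O)[C:1]#[N:5]>>COC(=O)[c:1]1[n:4](C(C)C)[n:3][n:2][n:5]1`. On the azide chain, N4 carries the isopropyl group, N3 stands in the middle, and N2 is the bare terminal nitrogen. On the other partner, C1 carries the ester group and N5 is the open end of the cyano group. As drawn, from left to right, this step is a 1,3-dipolar cycloaddition of an organic azide to a nitrile. Two bonds form, N4-C1 and N2-N5. The product is a ring of five atoms, four of them nitrogen, with the ester group and the isopropyl group on neighbouring ring atoms.

Now we put our questions up. How high is the barrier to this step? From where do we count it? What happens to the number when we keep the geometries and change the level? And where does the step lead?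

Before any height goes on the board, we fix the convention: barriers are counted from the separated molecules; unless something else is named they are given in electronic energy, in the gas phase, at ωB97M-V/def2-TZVP//B3LYP-D3(BJ)/def2-SVP. For our saddle point, the calculation gives a barrier of 19.5 kcal/mol in electronic energy above the separated molecules at ωB97M-V/def2-TZVP//B3LYP-D3(BJ)/def2-SVP in the gas phase.

Let us look at the starting point of that count. The two partners also form a complex, and this minimum offers a zero of its own. The same saddle point then stands at a barrier of 25.6 kcal/mol in electronic energy above the complex of the two partners at ωB97M-V/def2-TZVP//B3LYP-D3(BJ)/def2-SVP in the gas phase. How far apart do the two zeros lie on the geometry's own level? Counted from the complex of the two partners the barrier in electronic energy at B3LYP-D3(BJ)/def2-SVP in the gas phase is 8.3 kcal/mol higher than counted from the separated molecules. One caution: in a basis of this size each partner borrows the other's basis functions once the two are close, which lowers the complex and the transition state by a few kcal/mol against the separated molecules (basis-set superposition).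

We turn now to the level of theory and leave every structure as it is. Side by side, on the geometries optimised at B3LYP-D3(BJ)/def2-SVP, the saddle point's and those of the minima on both sides, the barrier in electronic energy above the separated molecules in the gas phase comes to 14.0 kcal/mol at B3LYP-D3(BJ)/def2-SVP, 13.8 kcal/mol at B3LYP-D3(BJ)/6-31G(d), 19.6 kcal/mol at M06-2X/6-311+G(d,p), 17.4 kcal/mol at PBE0-D3(BJ)/def2-TZVP and 19.5 kcal/mol at ωB97M-V/def2-TZVP. We take the shifts one at a time, each against the level of the geometry. Going from B3LYP-D3(BJ)/def2-SVP to B3LYP-D3(BJ)/6-31G(d)//B3LYP-D3(BJ)/def2-SVP, in electronic energy in the gas phase, moves the barrier, counted from the separated molecules, by 0.2 kcal/mol, which counts as about the same. Next on the board, going from B3LYP-D3(BJ)/def2-SVP to M06-2X/6-311+G(d,p)//B3LYP-D3(BJ)/def2-SVP, in electronic energy in the gas phase, raises the barrier, counted from the separated molecules, by 5.6 kcal/mol. Then going from B3LYP-D3(BJ)/def2-SVP to PBE0-D3(BJ)/def2-TZVP//B3LYP-D3(BJ)/def2-SVP, in electronic energy in the gas phase, raises the barrier, counted from the separated molecules, by 3.4 kcal/mol.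

That leaves our question about where the step leads. The step has a reaction energy in electronic energy between the minima at the two ends of the path at B3LYP-D3(BJ)/def2-SVP in the gas phase that comes to -31.5 kcal/mol. It has a reaction energy in electronic energy between the minima at the two ends of the path at ωB97M-V/def2-TZVP//B3LYP-D3(BJ)/def2-SVP in the gas phase that comes to -34.7 kcal/mol.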